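Look at the drawing of the isopropyl member: `CC(C)[C:10]#[N+:9][CH-:2][C:3]1=[C:5]([CH3:1])CCC1>>CC(C)/[CH:10]=[N:9]/[CH:2]=[C:3]1/CCC[C:5]1=[CH2:1]`. The methyl carbon C1 sits on the ring carbon C5. Its neighbour in the ring, C3, carries a short chain that runs through C2 and N9 to C10. In the reactant, N9 carries a formal plus charge and C2 a formal minus charge, while the product has no formal charges. C10 is triply bonded to N9 in the reactant and doubly bonded to it in the product. The isopropyl group stands directly on C10. The propyl member, `CCC[C:10]#[N+:9][CH-:2][C:3]1=[C:5]([CH3:1])CCC1`, carries a propyl group on that same carbon, and the rest of the molecule is identical. The branch point of the isopropyl group is attached to C10, whereas the propyl group attaches through a methylene end.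

H1 moves from C1 to C10: H1-C10 forms and H1-C1 breaks. In the same step, C1-C5 rises to a double bond, C3-C2 rises to a double bond and C5-C3 drops to a single bond. The changed group therefore sits on an atom that gains a bond.

Three questions come straight from the drawing. Does the change at C10 alter the barrier? Does it move the hydrogen's position between C1 and C10 at the transition state? Does it alter where the step ends?

For the energies, energies are given in electronic energy at ωB97M-V/def2-TZVP//B3LYP-D3(BJ)/def2-SVP in the gas phase and a barrier is counted from the reactant at its lowest located minimum, unless something else is named. Going from the propyl member to the isopropyl member raises the barrier in electronic energy above the reactant at its lowest located minimum at ωB97M-V/def2-TZVP//B3LYP-D3(BJ)/def2-SVP in the gas phase by 1.3 kcal/mol, from 17.0 kcal/mol to 18.3 kcal/mol.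

Now the transition states, where bond orders are Wiberg bond orders in the IAO basis, at B3LYP-D3(BJ)/def2-SVP. The changed group stands on C10, and the bond to ask about is H1-C10, with its partner H1-C1 beside it. H1-C1 at the transition state of the isopropyl member, 1.33 Å, is shorter than H1-C10, 1.40 Å. How far has each bond come in this member? At the transition state of the isopropyl member, H1-C1 and H1-C10 are about equally far along. Turning to the propyl member, H1-C1 at the transition state of the propyl member, 1.33 Å, is shorter than H1-C10, 1.39 Å. Here too the question is how far each bond has come. H1-C1 and H1-C10 are about equally far along at the transition state of the propyl member. Set side by side, the two members are about the same in the H1-C10 distance, the H1-C1 distance, the share of its change in bond order that H1-C10 has made and the share of its change in bond order that H1-C1 has made, all at the transition state. Along the path, the transition state is central in both members.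

Where does the step end? The isopropyl member gives `C=C1CCC/C1=C/N=C/C(C)C` and the propyl member gives `C=C1CCC/C1=C/N=C/CCC`. For these two products, the reaction energy in electronic energy between the reactant and the product, each at its lowest located minimum at ωB97M-V/def2-TZVP//B3LYP-D3(BJ)/def2-SVP in the gas phase for the propyl member, -23.8 kcal/mol, and that for the isopropyl member, -24.1 kcal/mol, are about the same.

The geometry method gives its own pair of barriers: the barrier in electronic energy above the reactant at its lowest located minimum at B3LYP-D3(BJ)/def2-SVP in the gas phase for the isopropyl member, 15.5 kcal/mol, is higher than that for the propyl member, 14.1 kcal/mol.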